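Formic acid and a small alkyl hydrazine are asked to add to one another in a single step: `O[CH:6]=[O:7].CC(C[CH3:4])NN>>CC(C[CH2:4][CH:6](O)[OH:7])NN`. How high is the barrier for this step, and where between reactants and product does the transition state stand? The convention for the answer: what follows is electronic energy at B3LYP-D3/TZVP in the gas phase wherever nothing else is named, with each barrier counted from the separate reactants, each as the data set optimised it on its own. The RGD1 data set reports no path followed from this saddle point at a DFT level; it assigned the saddle point to this reaction with a trained classifier; the energies, at B3LYP-D3/TZVP, are the set's own, and the bond orders and charges are ours, at B3LYP-D3(BJ)/def2-SVP on the set's geometries.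

Begin with the drawn structures. In the reactant `CC(C[CH3:4])NN` the atom C4 is the carbon of the terminal methyl group of the ethyl arm, and H4 is one of its hydrogens. In `O[CH:6]=[O:7]` the atom C6 is the carbonyl carbon and O7 the carbonyl oxygen. In the product `CC(C[CH2:4][CH:6](O)[OH:7])NN` the chain is extended by one carbon, and that carbon bears two hydroxyl groups. Comparing the two sides, C6-C4 forms, O7-H4 forms, C4-H4 breaks, and C6-O7 drops to a single bond. The four atoms C4, H4, O7 and C6 make up a four-membered ring at the transition state.

What would one say about the height of the barrier from the structures alone? The forecaster reasoned that nothing in the hydrazine helps the breaking bond to hydrogen. It thought that the hydrazino group sits too many bonds from C4 to support any charge there. The forecaster judged the hydroxyl group on C6 to make that carbon a poorer target than an aldehyde carbon would be. It also expected the small ring to force a sharply bent hydrogen transfer, and it expected the two carbons to meet with hardly any charge complement. The forecaster concluded that the step should cost much more than a polar addition does.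

For the climb the calculation gives a barrier of 68.1 kcal/mol in electronic energy at B3LYP-D3/TZVP in the gas phase (above the separate reactants, each as the data set optimised it on its own). On the barrier: the blind forecast of 72.0 kcal/mol for the barrier in electronic energy at B3LYP-D3/TZVP in the gas phase (above the separate reactants, each as the data set optimised it on its own) came out 3.9 kcal/mol too high. For the balance between the two sides the calculation gives a reaction energy of -11.3 kcal/mol in electronic energy at B3LYP-D3/TZVP in the gas phase (between the molecules of the two sides, each as the data set optimised it on its own). For the way back it gives a reverse barrier in electronic energy at B3LYP-D3/TZVP in the gas phase (above the product as the data set optimised it on its own) that comes to 79.4 kcal/mol.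

The next question is what the four-membered ring looks like at the saddle point. The forecaster expected the new carbon-carbon bond to be only partly made there. It expected the new bond from oxygen to hydrogen to be still long. The geometry from the calculation shows 2.21 Å for C6-C4 and 1.20 Å for O7-H4 and 1.51 Å for C4-H4 at the transition state. On the carbon-carbon distance: the forecast of 2.10 Å for C6-C4 came out 0.11 Å too short, which counts as a hit. On the oxygen-hydrogen distance: the forecast of 1.32 Å for O7-H4 came out 0.12 Å too long, which counts as a hit.

Distances alone do not say how much bonding is there, and for that a definition is needed: by bond order is meant the Wiberg bond order in the IAO basis, by charge the IAO charge, at B3LYP-D3(BJ)/def2-SVP on the data set's geometries. The calculation gives C6-C4 with a bond order of 0.32 at the transition state, O7-H4 with a bond order of 0.40 and C4-H4 with a bond order of 0.29. The carbonyl bond is the fourth member of the ring, and the calculation gives C6-O7 with a bond order of 1.15. On the share of its change that each bond shows: C6-C4 stands at 34% of its change in bond order, O7-H4 stands at 46% of its change in bond order, and C4-H4 stands at 70% of its change in bond order. On the breaking bond and the new carbon-carbon bond: at the transition state, C4-H4 is further along than C6-C4. How is the charge spread over the ring? The calculation gives a charge of -0.53 e on C4 at the transition state and a charge of 0.33 e on H4, and on the acid side a charge of -0.61 e on O7 and a charge of 0.43 e on C6. By these charges, the two carbons meet with more charge complement than the forecaster expected.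

That leaves the position of the transition state. On the three bonds as a group: on average the three forming and breaking bonds stand at 50% of their change in bond order. The verdict of the calculation on position: this is a central transition state.

Answer: a barrier of 68.1 kcal/mol in electronic energy at B3LYP-D3/TZVP in the gas phase (above the separate reactants, each as the data set optimised it on its own); a central transition state.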